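Acyl shift from oxygen to nitrogen, two members. As drawn for the (trimethylsilyl)methyl member: `C[Si](C)(C)C[C:9](=O)[O:6]/[CH:3]=[CH:2]\[CH:7]=[N:4]\C>>C[Si](C)(C)C[C:9](=O)[N:4](C)/[CH:7]=[CH:2]\[CH:3]=[O:6]`. The 4-fluorophenyl member is the same chain with an aryl group on C9: `C/[N:4]=[CH:7]/[CH:2]=[CH:3]\[O:6][C:9](=O)c1ccc(F)cc1`. C9 is the carbonyl carbon of the ester, bonded to O6 in the reactant, and N4 is the imine nitrogen, with its methyl group, at the other end of the chain. The varied group sits right on C9, the atom that swaps partners. N4-C9 forms and O6-C9 breaks. Along the chain, N4-C7 drops to a single bond, C7-C2 rises to a double bond, C2-C3 drops to a single bond and C3-O6 rises to a double bond. What differs between the members is one thing only: a methylene carbon or a ring carbon attached to C9.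

From these structures the forecaster reasoned that C9 would turn tetrahedral-like on the way to the transition state. It thought that the (trimethylsilyl)methyl group would offer no conjugation with C9, and that nothing would be lost there. The 4-fluorophenyl ring was expected to conjugate with the carbonyl, and that conjugation should be partly sacrificed as C9 rehybridized. The forecaster judged that the fluorine would give too small a push to make up for this penalty. It expected the (trimethylsilyl)methyl member to have the lower barrier, and it guessed a size for the gap.

The level is ωB97M-V/def2-TZVP//B3LYP-D3(BJ)/def2-SVP in the gas phase and the energies are given in electronic energy, unless something else is named; a barrier is counted from the reactant at its lowest located minimum. The blind forecast that the (trimethylsilyl)methyl member would have the lower barrier does not hold: the barrier in electronic energy above the reactant at its lowest located minimum at ωB97M-V/def2-TZVP//B3LYP-D3(BJ)/def2-SVP in the gas phase for the (trimethylsilyl)methyl member, 16.7 kcal/mol, is higher than that for the 4-fluorophenyl member, 14.7 kcal/mol. Now the size of the gap: the blind forecast of 2.0 kcal/mol for the gap by which the (trimethylsilyl)methyl member would lie below the other, both barriers taken in electronic energy above the reactant at its lowest located minimum at ωB97M-V/def2-TZVP//B3LYP-D3(BJ)/def2-SVP in the gas phase, came out 4.0 kcal/mol too large. Side by side, the barrier in electronic energy above the reactant at its lowest located minimum at ωB97M-V/def2-TZVP//B3LYP-D3(BJ)/def2-SVP in the gas phase of the 4-fluorophenyl member lies 2.0 kcal/mol below that of the (trimethylsilyl)methyl member.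

By bond order is meant the Wiberg bond order in the IAO basis, at B3LYP-D3(BJ)/def2-SVP. Next, the two transition states, bond by bond, around C9. The optimised structures have lengths of 1.86 Å for N4-C9 and 1.58 Å for O6-C9 at the transition state of the (trimethylsilyl)methyl member, and lengths of 1.83 Å for N4-C9 and 1.54 Å for O6-C9 at the transition state of the 4-fluorophenyl member. The bond to the leaving oxygen gets its own look: O6-C9 at the transition state of the (trimethylsilyl)methyl member, 1.58 Å, is longer than that bond at the transition state of the 4-fluorophenyl member, 1.54 Å. Then the nitrogen side: the two members are about the same in the N4-C9 distance and the mean share of their change in bond order that the two forming and breaking bonds have made, all at the transition state. Position on the path: the transition state is early in both members. How evenly do the two bonds at C9 change? The synchronicity at the transition state of the 4-fluorophenyl member, 0.78, is smaller than that at the transition state of the (trimethylsilyl)methyl member, 0.85. And where the step ends: the reaction energy in electronic energy between the separate, relaxed molecules of the two sides at ωB97M-V/def2-TZVP//B3LYP-D3(BJ)/def2-SVP in the gas phase for the (trimethylsilyl)methyl member, -3.3 kcal/mol, and that for the 4-fluorophenyl member, -3.2 kcal/mol, are about the same. To close, the two barriers once again: the barrier in electronic energy above the reactant at its lowest located minimum at B3LYP-D3(BJ)/def2-SVP in the gas phase for the (trimethylsilyl)methyl member, 13.7 kcal/mol, and that for the 4-fluorophenyl member, 13.1 kcal/mol, are about the same.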